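In `CC[CH:5]=[N+:6]=[N-:8].FC(F)[C:3]#[CH:4]>>CC[C@H:5]1[N:6]=[N:8][CH:4]=[C:3]1C(F)F`, which bonds have to be made and broken, between which labelled atoms, and what sits at those atoms as drawn?

As drawn, from left to right, this step is a 1,3-dipolar cycloaddition of a diazo compound to an alkyne.

To be made are C5-C3 and N8-C4, two new bonds, each joining one end of the diazo unit to one end of the alkyne. C5-N6 drops to a single bond and C3-C4 drops to a double bond, and nothing in the drawing breaks. The diazo compound is `CC[CH:5]=[N+:6]=[N-:8]`: C5 carries an ethyl group and one hydrogen and is doubly bonded to N6, which has the formal positive charge, while the terminal N8 has the formal negative charge. The alkyne is `[CH:4]#[C:3]C(F)F`: C4 is the terminal carbon and carries one hydrogen, and C3 carries the difluoromethyl group. In the product `CC[C@H:5]1[N:6]=[N:8][CH:4]=[C:3]1C(F)F` the five ring atoms are C5, N6, N8, C4 and C3, no formal charge remains, and C5 is a stereocentre drawn in one configuration.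

All barriers rest on electronic energies from B3LYP-D3(BJ)/def2-SVP; each barrier stands above the separated molecules; no structure was relaxed in a solvent model: each such model acts on the gas-phase geometries as they are.

For this step a barrier of 6.5 kcal/mol in a conductor-like polarizable continuum model of acetonitrile stands beside one of 5.9 kcal/mol in the SMD (solvation model based on density) continuum model of acetonitrile: a change of -0.6 kcal/mol.

In the class as counted, 520 steps, the shift of the barrier has -0.8 kcal/mol as its median and -1.3 kcal/mol to -0.2 kcal/mol as the span of eight in ten; this step, itself counted, lies within that span.

Should a further step of the class come up, take 0.8 kcal/mol off the value in the conductor-like model of acetonitrile, and the result estimates that step's barrier in the SMD model of acetonitrile; the margin on that is 0.6 kcal/mol, the span's greatest distance from the median; no error of a continuum model is in that margin, only the spread of the shift; with 0.6 kcal/mol of margin on 0.8 kcal/mol, eight cases of ten share the sign of the shift, while its size runs from -1.3 kcal/mol to -0.2 kcal/mol.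

Taking this step as the case, 6.5 kcal/mol less 0.8 kcal/mol is 5.7 kcal/mol; computed in the SMD model of acetonitrile, the barrier is 5.9 kcal/mol, and that leaves 0.2 kcal/mol, inside the margin; the barrier in the conductor-like model of acetonitrile, left as it is, lies 0.6 kcal/mol from the value computed in the SMD model of acetonitrile.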